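`C[C:6](C)([C-:3]=[NH2+:8])[C:2](=O)O`

Two bonds have to trade places here: C2-C3 forms and C2-C6 breaks. That is what the drawn structures demand, and it is worth checking atom by atom.

The reactant is `C[C:6](C)([C-:3]=[NH2+:8])[C:2](=O)O`. C6 carries two methyl groups, the carboxylic acid carbon C2, and C3. C3 is drawn with a negative formal charge and a double bond to N8, and N8 is drawn with the positive one. The product is `C[C:6](C)=[C:3]([C:2](=O)O)[NH2:8]`. Now the acid group stands on C3, N8 is a plain amino group, and neither atom bears a formal charge. C3-N8 drops to a single bond, and C3-C6 rises to a double bond. So the acid group moves from one carbon to its neighbour, and C2, C3 and C6 are the three reacting atoms that make up the ring of the transition state.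

What has to be known? How high is the climb? Where on the path does the transition state lie? Does the acid carbon let go of C6 while it takes hold of C3, or is one of these changes further along at the top? And is there a resting place on the way?

Two conventions are needed to follow the path. On the words used for bonding, charges are IAO charges and bond orders are Wiberg bond orders in the IAO basis. On the energies, barriers are counted from the minimum at the reactant end of the path; unless something else is named they are given in electronic energy, in the gas phase, at B3LYP-D3(BJ)/def2-SVP.

The resting place is settled at once: the path runs in one stage.

Now the walk from the reactant end. The thing to watch is the acid carbon C2 and its two distances, one to C6 and one to C3. The calculation finds that at 25% of the stretch of the path in which the bonds change the electronic energy at B3LYP-D3(BJ)/def2-SVP in the gas phase is 22.5 kcal/mol above the minimum at the reactant end of the path, with C2-C3 at 1.87 Å (bond order 0.34), C2-C6 at 1.64 Å (0.75).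

Where is the top from here? According to the calculation, the transition state comes at 40% of the stretch of the path in which the bonds change. As a verdict on its character, judged by how far the bond changes have come, the transition state is central. Which of the two bonds to C2 has changed further there? The calculation says that at the transition state, C2-C3 is further along than C2-C6. The midpoints of the two changes are given as well: C2-C3 reaches half of its change at 36% of the stretch of the path in which the bonds change, and C2-C6 reaches half of its change at 48% of that stretch.

How high is that top? The path itself gives a 26.1 kcal/mol barrier in electronic energy above the minimum at the reactant end of the path at B3LYP-D3(BJ)/def2-SVP in the gas phase. A sceptic asks for a second opinion on the same geometries, and it comes out as a 29.4 kcal/mol barrier in electronic energy above the minimum at the reactant end of the path at ωB97M-V/def2-TZVP//B3LYP-D3(BJ)/def2-SVP in the gas phase.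

What remains is the far end of the stretch. The question there is where C2 stands relative to its old partner C6 and its new partner C3, and what energy is left. In the calculation, at 98% of the stretch of the path in which the bonds change the electronic energy at B3LYP-D3(BJ)/def2-SVP in the gas phase is 3.9 kcal/mol above the minimum at the reactant end of the path, with C2-C3 at 1.48 Å (bond order 1.00), C2-C6 at 2.19 Å (0.12).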